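`C[C:3]#[N+:2][O-:5].O=C1C=CC(=O)N1C[CH:6]=[CH2:8]`

Notes to self on the nitrile oxide plus allyl cycloaddition. The ring in which everything happens has five atoms: C3, N2 and O5 from `C[C:3]#[N+:2][O-:5]`, and C6 and C8 from the allyl group of `O=C1C=CC(=O)N1C[CH:6]=[CH2:8]`. C3 carries a methyl group and is drawn with a triple bond to N2, which has the formal positive charge; O5 has the formal negative charge. In the second molecule C8 is the terminal methylene carbon and C6 is the carbon next to it, the one bonded to the methylene group that hangs on the imide nitrogen. The imide ring has its own carbon-carbon double bond, but the labels sit on the allyl group, and the imide ring comes through unchanged in the product `C[C:3]1=[N:2][O:5][C@@H:6](CN2C(=O)C=CC2=O)[CH2:8]1`.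

Reading the drawn structures: C3-C8 forms and O5-C6 forms, which closes the ring. C3-N2 drops to a double bond. C8-C6 drops to a single bond. C6 ends up as a stereocentre bonded to O5.

Questions to carry along the path. How long are the two new bonds where the stretch of bond change starts, and what is the energy there? Where in that stretch is the transition state? How high is the barrier? At which point has each new bond come halfway? How do the atoms stand near the product end?

Conventions, said once. For the energies, what follows is electronic energy at B3LYP-D3(BJ)/def2-SVP in the gas phase wherever nothing else is named, with each barrier counted from the complex of the two partners. For the rest, the charges are IAO charges and the bond orders are of Wiberg's kind, in the IAO basis.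

Start at the reactant end and look at the two gaps that have to close, carbon to carbon and oxygen to carbon: at 1% of the stretch of the path in which the bonds change the electronic energy at B3LYP-D3(BJ)/def2-SVP in the gas phase is 8.3 kcal/mol above the complex of the two partners, with C3-C8 at 2.56 Å (bond order 0.06), O5-C6 at 2.65 Å (0.05).

Next thing to locate is the top of the profile. In the calculation the transition state comes at 32% of the stretch of the path in which the bonds change, and judged by how far the bond changes have come, the transition state is early. As for the overall form of the profile, the path has a single stage.

Now the height. The saddle point stands for a barrier in electronic energy above the complex of the two partners at B3LYP-D3(BJ)/def2-SVP in the gas phase that comes to 15.5 kcal/mol. A single-point energy on the same geometries yields a barrier in electronic energy above the complex of the two partners at ωB97M-V/def2-TZVP//B3LYP-D3(BJ)/def2-SVP in the gas phase that comes to 18.5 kcal/mol.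

Past the top, the thing to watch is the halfway mark of each new bond. For the carbon-carbon contact, C3-C8 is half changed at 42% of the stretch of the path in which the bonds change. For the oxygen-carbon contact, O5-C6 is half changed at 55% of that stretch.

Finally the product side. Look again at the same two distances and at the energy relative to the complex: at 77% of the stretch of the path in which the bonds change the electronic energy at B3LYP-D3(BJ)/def2-SVP in the gas phase is 9.9 kcal/mol below the complex of the two partners, with C3-C8 at 1.59 Å (bond order 0.91), O5-C6 at 1.96 Å (0.66).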